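`c12c(cccc2)[nH]c(c1[C:5](=[CH2:9])c1c(-c2ccccc2)[nH]c2c1cccc2)-c1ccccc1.C1C[CH:2]CCC1`

What does it cost to bond the cyclohexyl radical to C9 of the substrate? The reaction as drawn: `c12c(cccc2)[nH]c(c1[C:5](=[CH2:9])c1c(-c2ccccc2)[nH]c2c1cccc2)-c1ccccc1.C1C[CH:2]CCC1>>c1(-c2[nH]c3ccccc3c2[C:5](c2c3c(cccc3)[nH]c2-c2ccccc2)[CH2:9][CH:2]2CCCCC2)ccccc1`

In kind, the step is an attack of a carbon radical at the methylene end of a vinyl arene.

Reading the structures: the cyclohexyl radical is a six-membered carbon ring. Its radical carbon is C2, which carries one hydrogen and has two ring neighbours. In the substrate, C9 is a methylene carbon with two hydrogens and a double bond to C5. C5 carries two identical indole units, and each unit has a phenyl ring on the carbon next to the one bonded to C5. That puts all the substitution on C5, while the incoming carbon bonds to C9.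

Bond changes: C9-C2 forms, and C9-C5 becomes a single bond. Nothing else is drawn as forming or breaking. In the product, C5 is the radical carbon, with three carbon neighbours.

Open questions for later me: how far apart are C9 and C2 at the saddle point? How long is C9-C5 there, compared with the two sides? And what are the energies?

The double bond of the substrate comes with C9-C5 at 1.34 Å at the start of the path. The optimised structure at the top of the barrier has C9-C2 at 2.34 Å at the saddle point and C9-C5 measuring 1.37 Å in the transition structure. The two single bonds come out with a C9-C2 distance of 1.54 Å in the path's last minimum and C9-C5 measuring 1.51 Å at the product end.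

On to energies: the scale is gas-phase electronic energy, from the complex of the two partners. OrbMol v2 (a neural network potential) produced energies and structures. How high is the climb? The computation returns a 9.4 kcal/mol barrier. And where does the step finish? For the whole step, the computed figure is a reaction energy that comes to -29.1 kcal/mol from start to end of the path. The start is one located arrangement of the partners, in one conformer, which need not be the lowest. The potential imitates ωB97M-V/def2-TZVPD.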